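`CO[C:3]([O:7][C@@H:5](CC(C)C)[CH:6]=[CH2:2])=[CH2:9]`

A: Take the ring of atoms in which the bonds change: C3, O7, C5, C6, C2 and C9. In the reactant `CO[C:3]([O:7][C@@H:5](CC(C)C)[CH:6]=[CH2:2])=[CH2:9]` five of the six links are already there. O7 joins C3 to C5, C5 carries the vinyl group made of C6 and C2, and C3 bears the methylene end C9 and a methoxy group.

B: And the sixth link?

A: C9-C2 forms and O7-C5 breaks. Around them the double bonds change places. C3-O7 rises to a double bond, as does C5-C6. C9-C3 drops to a single bond, and C6-C2 drops to a single bond as well. That leaves the ester `CO[C:3](=[O:7])[CH2:9][CH2:2]/[CH:6]=[CH:5]/CC(C)C`.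

B: What shape do the reacting atoms take at the saddle point?

A: A ring of six atoms, in a chair. That geometry, and the minima on both sides of it, were optimised at B3LYP-D3(BJ)/def2-SVP.

B: Then how high is the barrier, and how far does the number depend on the level named beside it?

A: The convention comes ahead of any value: what follows is electronic energy at B3LYP-D3(BJ)/def2-SVP in the gas phase wherever nothing else is named, with each barrier counted from the reactant at its lowest located minimum. For the climb to the chair the calculation gives a 19.0 kcal/mol barrier in electronic energy above the reactant at its lowest located minimum at B3LYP-D3(BJ)/def2-SVP in the gas phase. Across the step it finds a reaction energy in electronic energy between the separate, relaxed molecules of the two sides at B3LYP-D3(BJ)/def2-SVP in the gas phase that comes to -34.7 kcal/mol.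

B: What does the dispersion term contribute?

A: With the term left out, a single point yields a 20.6 kcal/mol barrier in electronic energy above the reactant at its lowest located minimum at B3LYP/def2-SVP//B3LYP-D3(BJ)/def2-SVP in the gas phase. Stated as a contribution, at B3LYP-D3(BJ)/def2-SVP, in electronic energy, the D3(BJ) dispersion term lowers the barrier, counted from the reactant at its lowest located minimum, by 1.5 kcal/mol.

B: Keep the term and exchange the basis set. What comes out?

A: That single point has a 16.8 kcal/mol barrier in electronic energy above the reactant at its lowest located minimum at B3LYP-D3(BJ)/6-31G(d)//B3LYP-D3(BJ)/def2-SVP in the gas phase. As a shift, set against B3LYP-D3(BJ)/def2-SVP, B3LYP-D3(BJ)/6-31G(d)//B3LYP-D3(BJ)/def2-SVP lowers the barrier, counted from the reactant at its lowest located minimum, by 2.2 kcal/mol, both in electronic energy in the gas phase.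

B: Now the three remaining levels, each taken by its name.

A: One of them returns a 22.6 kcal/mol barrier in electronic energy above the reactant at its lowest located minimum at ωB97X-D/6-311+G(d,p)//B3LYP-D3(BJ)/def2-SVP in the gas phase. Here set against B3LYP-D3(BJ)/def2-SVP, ωB97X-D/6-311+G(d,p)//B3LYP-D3(BJ)/def2-SVP raises the barrier, counted from the reactant at its lowest located minimum, by 3.6 kcal/mol, both in electronic energy in the gas phase.

B: And the next?

A: Its answer is a 23.5 kcal/mol barrier in electronic energy above the reactant at its lowest located minimum at ωB97M-V/def2-TZVP//B3LYP-D3(BJ)/def2-SVP in the gas phase. For this one, set against B3LYP-D3(BJ)/def2-SVP, ωB97M-V/def2-TZVP//B3LYP-D3(BJ)/def2-SVP raises the barrier, counted from the reactant at its lowest located minimum, by 4.5 kcal/mol, both in electronic energy in the gas phase.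

B: Which leaves one.

A: There the computed value is a 24.5 kcal/mol barrier in electronic energy above the reactant at its lowest located minimum at M06-2X/def2-TZVP//B3LYP-D3(BJ)/def2-SVP in the gas phase. Against the geometry's own level, set against B3LYP-D3(BJ)/def2-SVP, M06-2X/def2-TZVP//B3LYP-D3(BJ)/def2-SVP raises the barrier, counted from the reactant at its lowest located minimum, by 5.5 kcal/mol, both in electronic energy in the gas phase.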